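Which end of the nitrogen chain in `CS(=O)(=O)[N:6]=[N+:2]=[N-:5]` bonds to which carbon of the triple bond in `COC[C:4]#[C:7]C`?

The structures set out the fork. N6 carries the methylsulfonyl group, N2 is the central nitrogen and N5 is the free end of the chain. C4 carries the methoxymethyl group and C7 the methyl group. Each carbon of the triple bond has to take one end of the chain, and there are two ways to pair them. Two new bonds form on either path, and a five-membered ring closes.

Path 1 pairs the sulfonyl-bearing nitrogen with the methyl-bearing carbon: `CS(=O)(=O)[N:6]=[N+:2]=[N-:5].COC[C:4]#[C:7]C>>COC[c:4]1[n:5][n:2][n:6](S(C)(=O)=O)[c:7]1C`. N6-C7 forms and N5-C4 forms, and the ring nitrogen with the methylsulfonyl group stands next to the carbon with the methyl group.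

Path 2 swaps the pairs: `CS(=O)(=O)[N:6]=[N+:2]=[N-:5].COC[C:4]#[C:7]C>>COC[c:4]1[n:6](S(C)(=O)=O)[n:2][n:5][c:7]1C`. N6-C4 forms and N5-C7 forms, and the ring nitrogen with the methylsulfonyl group stands next to the carbon with the methoxymethyl group.

Three things are open. What do the two transition states look like? How high is each barrier? And can the computed barriers separate the two paths at all?

Take the geometry to begin with. For what comes below, the charges are IAO charges and the bond orders are of Wiberg's kind, in the IAO basis, at B3LYP-D3(BJ)/def2-SVP. How far apart are the reacting atoms at each saddle point? The optimised structure of path 1 has 2.31 Å for N6-C7 and 2.11 Å for N5-C4 at the transition state of path 1. For path 2 the calculation finds 2.21 Å for N6-C4 and 2.14 Å for N5-C7 at the transition state of path 2.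

Now for the height of each barrier. Unless something else is named, barriers are counted from the separated molecules and given in electronic energy, in the gas phase, at ωB97M-V/def2-TZVP//B3LYP-D3(BJ)/def2-SVP. Side by side, the barrier in electronic energy above the separated molecules at ωB97M-V/def2-TZVP//B3LYP-D3(BJ)/def2-SVP in the gas phase on path 1, 18.0 kcal/mol, and that on path 2, 18.1 kcal/mol, are about the same.

Do these two barriers separate the paths? The barrier in electronic energy above the separated molecules at ωB97M-V/def2-TZVP//B3LYP-D3(BJ)/def2-SVP in the gas phase of path 2 and that of path 1 lie 0.1 kcal/mol apart, which counts as about the same. Path 1 and path 2 lie too close to name a winner.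

And the two ring products? The reaction energy in electronic energy between the separate, relaxed molecules of the two sides at ωB97M-V/def2-TZVP//B3LYP-D3(BJ)/def2-SVP in the gas phase on path 1, -66.8 kcal/mol, and that on path 2, -67.1 kcal/mol, are about the same.

Which features of the two transition states can be set side by side? Is either saddle point close to its product? The transition state is early in both paths. How do the two new bonds of path 2 stand to each other? At the transition state of path 2, N5-C7 and N6-C4 are about equally far along.

The charges come next. N5 bonds to C4 on one path and to C7 on the other. Does its charge tell the two paths apart? The charge on N5 at the transition state of path 1, -0.11 e, and that at the transition state of path 2, -0.13 e, are about the same. The sulfonyl-bearing end of the chain has -0.49 e on N6 at the transition state of path 1 and -0.47 e on N6 at the transition state of path 2.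

What do the two carbons of the triple bond carry? Path 1 has 0.03 e on C7 at the transition state of path 1 and -0.09 e on C4. Path 2 has -0.04 e on C4 at the transition state of path 2 and -0.03 e on C7.

A final question: how do the two barriers compare at the level that gave the geometries? The barrier in electronic energy above the separated molecules at B3LYP-D3(BJ)/def2-SVP in the gas phase on path 1, 11.8 kcal/mol, is higher than that on path 2, 9.5 kcal/mol.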